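Here is the drawn structure: `C(=O)(O[C@H]1CCCCc2ccccc12)OCOC(C1N2C(=O)[C@H]([C@H](O)C)[C@H]2[C@H](C=1S[C@H]1C[C@@H:6](C(=O)N(C)C)[N:1]([C:3]([CH3:2])=[O:4])[CH2:5]1)C)=O`. Begin at the hydroxyethyl arm on the lactam ring. That ring is fused to a second ring, which carries a methyl group and an ester. The ester runs out through a methylene and a carbonate to a saturated ring fused to a benzene ring. Go back to the second ring and follow its sulfur, which leads to a pyrrolidine. The sulfur sits on the ring carbon bonded to C5, a methylene group. From C5 we step to the ring nitrogen, N1, whose other ring neighbour is C6, the carbon that bears the dimethylamide. On N1 hangs an acetyl group: C3, with its methyl C2 and its carbonyl oxygen O4.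

The motion is a rotation about the carbon-nitrogen bond of a tertiary amide. The acetyl group is the part that swings, with C2 and O4 carried around the C3-N1 bond while the pyrrolidine serves as the frame. The origin of the geometries and energies is OrbMol v2 (a neural network potential).

The drawing leaves several things open. Which ring neighbour of N1 holds the side of O4 at each end? How far does the bond stretch on the way over? Does N1 keep its shape along the way? What does the crossing cost, and how do the ends compare?

Take the ring neighbours first. The side of O4 is held by C6 at the start and by C5 at the end. The torsion O4-C3-N1-C5 moves from about -165° at the start to 46° at the saddle point and to about 10° at the end. At the start the torsion O4-C3-N1-C6 is about -15°, at the transition state -75°, at the end about 165°. At the saddle point both groups on N1 lean toward O4, one on each face of the carbonyl plane.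

Now the bonds. C3-N1 moves from 1.37 Å through 1.45 Å at the saddle to 1.37 Å. At the transition state C3-O4 comes to 1.20 Å; it is 1.22 Å at the start and 1.22 Å at the end. C3-C2 is 1.51 Å at the start, 1.50 Å at the saddle point and 1.51 Å at the end. The total of the bond angles around N1 reads about 330° at the saddle point, against 354° at the start and 355° at the end. OrbMol v2 approximates ωB97M-V/def2-TZVPD. With the shape in hand, we can turn to the energies.

Barriers start from the starting minimum, in gas-phase electronic energy. The path crosses a saddle point 17.0 kcal/mol above the start. The barrier comes from one initial conformer. The end minus the start comes to 0.4 kcal/mol, and the two count as level. Only one of the two paths over the top was followed.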